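Student: How close can one come to the transition state of this ring opening with nothing but the drawn structures to go on?

Let us begin with what the forecaster could see, and what stayed hidden. It had the reaction `CN[N:8]1[CH2:7][CH-:2][NH2+:3][CH2:1]1>>CN[N:8]=[CH2:1].[CH:2](=[CH2:7])[NH2:3]`, the list of bonds that change, and the level and medium of the calculation. It had no energy, no length and no bond order from that calculation. The drawing shows a saturated ring of five atoms, `CN[N:8]1[CH2:7][CH-:2][NH2+:3][CH2:1]1`, with a formal negative charge on C2 and a formal positive charge on the neighbouring N3. N8 carries the methylamino group. In the step N8-C7 breaks and C1-N3 breaks, and no new bond is made. The fragments are `[CH2:1]=[N:8]NC` and `[CH2:7]=[CH:2][NH2:3]`, both drawn without formal charges. In them C1-N8 rises to a double bond and C2-C7 rises to a double bond.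

The forecaster reasoned that a carbanion next to an ammonium centre is a costly arrangement without a surrounding medium. It reasoned that the two neutral fragments should release that separation of charge and bring new double bonds as well. With such a driving force the transition state was expected to come early, and the barrier was expected to lie below what neutral ring cleavages of this kind would ask. The forecaster pictured the lone pair on C2 starting the push toward C7. An early saddle point should leave both breaking bonds only partly stretched, and the forecaster thought that their lengths would lie close to each other. It guessed that C1-N3 would be the slightly longer one, because the forecaster judged the bond to the ammonium nitrogen the weaker at the outset.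

Now to the geometry that the calculation gives. The ring starts with N8-C7 measuring 1.53 Å at the reactant end of the path and C1-N3 measuring 1.53 Å. The saddle point shows 1.60 Å for N8-C7 and 1.89 Å for C1-N3 at the transition state. How far has each bond changed there? A word on terms: by bond order is meant the Wiberg bond order in the IAO basis, by charge the IAO charge, at B3LYP-D3(BJ)/def2-SVP. On that scale N8-C7 has covered 10% of the way to its product bond order at the transition state, and C1-N3 has covered 38% of the way to its product bond order. The motion across the saddle point has a single imaginary frequency of 299i cm-1, and in it C1-N3 makes up 97% of the stretching of the two breaking bonds in the imaginary mode.

Next the question of height. For what follows, energies are given in electronic energy at ωB97M-V/def2-TZVP//B3LYP-D3(BJ)/def2-SVP in the gas phase, unless something else is named, and a barrier is counted from the minimum at the reactant end of the path. The calculation gives a barrier of 8.9 kcal/mol in electronic energy above the minimum at the reactant end of the path at ωB97M-V/def2-TZVP//B3LYP-D3(BJ)/def2-SVP in the gas phase. For the whole step it gives a reaction energy of -47.7 kcal/mol in electronic energy between the minima at the two ends of the path at ωB97M-V/def2-TZVP//B3LYP-D3(BJ)/def2-SVP in the gas phase.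

That leaves the verdicts, item by item. On the position of the saddle point along the path: the blind forecast that the transition state would be early holds: the transition state is early. On the bond at C7: the blind forecast of 2.00 Å for N8-C7 at the transition state came out 0.40 Å too long. On the bond at the ammonium nitrogen: the forecast of 2.05 Å for C1-N3 came out 0.16 Å too long. On the height of the climb: the blind forecast of 16.0 kcal/mol for the barrier in electronic energy above the minimum at the reactant end of the path at ωB97M-V/def2-TZVP//B3LYP-D3(BJ)/def2-SVP in the gas phase came out 7.1 kcal/mol too high.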